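What could the forecaster see, and what could it not? It had the structures, the bonds that change, the level and the medium; it had no number of the calculation. What does the drawing itself offer? Partner A is `C[c:9]1[n:2][cH:1][cH:3][n:7][n:11]1`, which bears C1, N2, C3, N7, C9 and N11, and partner B is `C/[CH:5]=[CH:4]/SC`, which bears C4 and C5. Partner A is a six-membered ring. It carries a methyl group on C9, and C9 and C3 stand opposite each other. Partner B has a methylthio group on C4 and a methyl group on C5. C9-C5 and C3-C4 are the two new bonds, and closing both builds a bicyclic product.

From these structures the forecaster reasoned that partner A would supply the four-atom part of a cycloaddition and partner B the two-atom part. The forecaster reasoned that the sulfur group on C4 would push electron density toward C5 and that C5 would be the nucleophilic end. The forecaster mistook C9 between two ring nitrogens for the most electrophilic ring carbon, which in this triazine is C1. It expected C5 to attack C9 and expected C9-C5 to be considerably more advanced at the transition state than C3-C4. The forecaster reasoned that the methyl group on partner A would leave that ring only moderately activated. It expected the cost of bringing two molecules together to push the barrier up. It expected the electronic match of the partners to pull the barrier down somewhat. The forecaster concluded that one bond well formed and the other partly formed would make a central transition state.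

Where do the two new bonds stand at the saddle point? The optimised structure has C9-C5 at 2.07 Å at the transition state. The forecast of 2.15 Å for C9-C5 is 0.08 Å longer than the calculated value and counts as a hit. Then comes C3-C4 at 2.13 Å. The forecast of 2.45 Å for C3-C4 is 0.32 Å longer than the calculated value. What do those lengths measure against? The product end of the path has C9-C5 at 1.57 Å at the product end of the path and C3-C4 at 1.56 Å. Does the path pause anywhere on the way? The path has a single stage.

How far has the bonding come at the saddle point? By bond order is meant the Wiberg bond order in the IAO basis, by charge the IAO charge, at B3LYP-D3(BJ)/def2-SVP. The calculation shows C9-C5 with a bond order of 0.46 at the transition state and C3-C4 with a bond order of 0.42. Inside partner A, the same structure has N11-N7 with a bond order of 1.64 and N2-C1 with a bond order of 1.66. C9-C5 has made 50% of its change in bond order, and C3-C4 has made 44% of its change in bond order. On average the two forming bonds stand at 47% of their change in bond order, and the computed structure carries a synchronicity of 0.94 at the transition state. C9-C5 leads C3-C4 by less than the forecaster expected. The blind forecast that the transition state would be central holds: the saddle point is central.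

Before any cost can be weighed, one convention has to be fixed: energies are given in free energy (harmonic, 1 atm) at ωB97M-V/def2-TZVP//B3LYP-D3(BJ)/def2-SVP in the gas phase, unless something else is named, and a barrier is counted from the separated molecules. Which orbitals of the two partners face each other? The gap from the HOMO of partner B to the LUMO of partner A at B3LYP-D3(BJ)/def2-SVP, 3.5 eV, is smaller than the gap from the HOMO of partner A to the LUMO of partner B at B3LYP-D3(BJ)/def2-SVP, 6.9 eV. Does charge travel between the partners at the saddle point? Partner B has given up 0.14 e of charge at the transition state, and partner A has taken up 0.14 e of charge at the transition state. What does it cost to deform the two partners, and what does their contact return? The 28.7 kcal/mol of electronic energy to distort partner A, the 18.0 kcal/mol of electronic energy to distort partner B and the electronic interaction energy of -27.8 kcal/mol between them add up to the barrier of 18.9 kcal/mol in electronic energy above the separated molecules at B3LYP-D3(BJ)/def2-SVP in the gas phase. What about the two sides of the reaction once relaxed? The step carries a reaction energy in free energy (harmonic, 1 atm) between the separate, relaxed molecules of the two sides at ωB97M-V/def2-TZVP//B3LYP-D3(BJ)/def2-SVP in the gas phase that comes to 3.6 kcal/mol. How high, finally, is the free-energy barrier across the methods tried? The barrier in free energy (harmonic, 1 atm) above the separated molecules in the gas phase, always with the saddle point and the minima on both sides as optimised at B3LYP-D3(BJ)/def2-SVP, comes to 35.5 kcal/mol at B3LYP-D3(BJ)/def2-SVP, 39.8 kcal/mol at M06-2X/def2-TZVP, 38.1 kcal/mol at ωB97X-D/def2-SVP, 42.7 kcal/mol at ωB97X-D/def2-TZVP and 39.4 kcal/mol at ωB97M-V/def2-TZVP. The blind forecast of 27.0 kcal/mol for the barrier in free energy (harmonic, 1 atm) above the separated molecules at ωB97M-V/def2-TZVP//B3LYP-D3(BJ)/def2-SVP in the gas phase lies 12.4 kcal/mol under the calculated value.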